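`C[C:7]1=[CH:10][CH:2]=[CH:9][CH2:5][S:1](=O)(=O)[CH2:8]1>>C[C:7](/[CH:10]=[CH:2]\[CH:9]=[CH2:5])=[CH2:8].O=[S:1]=O`

`O=[S:1]1(=O)[CH2:5][CH:9]=[CH:2][CH:10]=[C:7](C(F)(F)F)[CH2:8]1>>O=[S:1]=O.FC(F)(F)[C:7](/[CH:10]=[CH:2]\[CH:9]=[CH2:5])=[CH2:8]`

The pair shown is made of two reactions of a single class: from left to right as drawn, a cheletropic loss of sulfur dioxide from a 2,7-dihydrothiepine 1,1-dioxide to a hexa-1,3,5-triene whose middle double bond is cis along the chain each time.

The methyl member and the trifluoromethyl member share one ring on the left-hand side: a seven-membered ring of sulfur S1, with its two oxygens, and the six carbons C5, C9, C2, C10, C7 and C8. It has two carbon-carbon double bonds, C9-C2 and C10-C7. Their right-hand sides share two things as well: sulfur dioxide as one molecule, and as the other an open chain of those six carbons, running from C8 through C7, C10, C2 and C9 to C5, with a methylene group at each end.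

Two bonds break, C5-S1 and C8-S1, and the ring is open. C5-C9, C2-C10 and C7-C8 each rise to a double bond. C9-C2 and C10-C7 each drop to a single bond.

The one group that changes is the group on C7: methyl in the methyl member, trifluoromethyl in the trifluoromethyl member. On the left-hand side it stands on a ring carbon whose own bonds change, and that carbon is next to C8, which is bonded to S1. On the right-hand side the group stands on C7 again, on the double bond to the methylene carbon C8.

The four numbers rest on the structures optimised at B3LYP-D3(BJ)/def2-SVP, on which the harmonic frequencies are computed at the same level; a reaction energy is, for both members, the difference between the separate, relaxed molecules of the two sides, left-hand side subtracted from right-hand side; lower means further towards the negative; at 1.0 kcal/mol or less apart, two reaction energies are too close to call; the reaction energies compared come from the single level B3LYP-D3(BJ)/def2-SVP, for the gas phase; each free energy is that of ideal gases at 1 atm and 298.15 K; one molecule ends as two in both reactions: translation and rotation are gained at the cost of vibration, a gain of entropy that the free energy counts and the electronic energy does not.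

In electronic energy, 15.6 kcal/mol is computed as the reaction energy of the methyl member, 14.1 kcal/mol as that of the trifluoromethyl member: a difference of 1.5 kcal/mol, and the trifluoromethyl member lies lower.

In free energy the methyl member shows a reaction energy of -1.9 kcal/mol, the trifluoromethyl member one of -3.2 kcal/mol; the trifluoromethyl member's reaction energy is the lower of the two, by 1.3 kcal/mol.

The trifluoromethyl member's reaction energy less the methyl member's equals the energy of an exchange on paper, in which the trifluoromethyl member's reaction runs forwards and the methyl member's backwards.

Between electronic energy and free energy the shifts in reaction energy are -17.5 kcal/mol for the methyl member, -17.3 kcal/mol for the trifluoromethyl member; the difference reads -1.5 kcal/mol in electronic energy and -1.3 kcal/mol in free energy and so changes by 0.2 kcal/mol.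

Within the class (128 counted pairs from 92 reactions), by size, reaction energies shift by 17.9 kcal/mol in the median and differences change by 0.3 kcal/mol; eight in ten differences change by no more than 0.7 kcal/mol; a lower member is named in electronic energy in 82 pairs; in free energy that member stays lower in 75, gives way in none, and the call is too close in 7; this pair is part of that count.

If the pair is a new one of this class, carry the difference in electronic energy over unchanged; eight times out of ten the difference in free energy lies within 0.7 kcal/mol of that; the lower member stays the lower in 75 of 82 pairs that can be ranked; single reaction energies are shifted at least twice as much, 17.9 kcal/mol against 0.3 kcal/mol in the median; whether the harmonic treatment is right in itself, these counts do not say.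

In this pair the difference changes by 0.2 kcal/mol, within the rule's 0.7 kcal/mol; the trifluoromethyl member stays the lower member, in electronic energy and in free energy.

How often such an estimate holds was counted on some computed cases of the class; for further cases it may hold less often.

B3LYP-D3(BJ)/def2-SVP puts the electronic reaction energies too low: on the same geometries ωB97M-V/def2-TZVP gives +23.7 kcal/mol for the methyl member and +22.8 kcal/mol for the trifluoromethyl member. In free energy that makes +6.2 kcal/mol for the methyl member and +5.5 kcal/mol for the trifluoromethyl member, which is uphill, not downhill.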